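`C[Si](C)(C)Cc1ccc[n:6][c:7]1[N:5]=[N+:2]=[N-:1]>>C[Si](C)(C)Cc1ccc[n:6]2[c:7]1[n:5][n:2][n:1]2`

`CC(C)(C)c1ccc[n:6][c:7]1[N:5]=[N+:2]=[N-:1]>>CC(C)(C)c1ccc[n:6]2[c:7]1[n:5][n:2][n:1]2`

Taken from left to right as drawn, the one reaction is an azide-tetrazole ring closure and so is the other.

Common to both reactions: the left-hand side is a pyridine with an azide chain, N5, N2, N1 in a row, attached at C7, and C7 is the ring carbon bonded to the ring nitrogen N6. The right-hand side has no azide left. It is a bicycle: a five-membered ring of four nitrogens and one carbon, fused to the six-membered ring. The new bond is the same in both reactions: N6-N1 forms, and it closes the ring. C7-N5 gains double-bond character. No atom separates from its neighbour anywhere in the chain, so no bond is gone outright; what is gone from the right-hand side is the pair of opposite formal charges on N2 and N1. Now the one changed group. The (trimethylsilyl)methyl member carries a methylene on a ring carbon, with the trimethylsilyl unit on that methylene; the tert-butyl member carries its tert-butyl group on the same ring carbon. That carbon is the ring neighbour of C7 other than N6, so the group sits next to an atom whose bonds change, and on neither side of either reaction is it on one.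

Either member's reaction energy is a difference between the reactant and the product, each at its lowest located minimum: right-hand side less left-hand side; a difference of 1.0 kcal/mol or less is too close to call; above that, the lower reaction energy is the more negative or less positive one; the level B3LYP-D3(BJ)/def2-SVP and electronic energy are common to the four reaction energies; the structures of reactants and products were optimised once, in the gas phase, and both media use them.

The (trimethylsilyl)methyl member's reaction energy in the gas phase amounts to -0.9 kcal/mol, the tert-butyl member's to -3.0 kcal/mol; the difference comes to 2.1 kcal/mol, and the lower value belongs to the tert-butyl member.

The reaction energies in a conductor-like polarizable continuum model of acetonitrile are -6.2 kcal/mol (the (trimethylsilyl)methyl member) and -8.3 kcal/mol (the tert-butyl member), so that the tert-butyl member lies 2.1 kcal/mol lower.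

The tert-butyl member's reaction energy less the (trimethylsilyl)methyl member's equals the energy of an exchange on paper, in which the tert-butyl member's reaction runs forwards and the (trimethylsilyl)methyl member's backwards.

The step from the gas phase to the conductor-like model of acetonitrile changes the reaction energy of the (trimethylsilyl)methyl member by -5.3 kcal/mol and that of the tert-butyl member by -5.3 kcal/mol; the difference is -2.1 kcal/mol both times: unchanged to the tenth.

For this class the count runs over 217 pairs, which draw on 176 reactions: this change of medium shifts a reaction energy by 5.8 kcal/mol and the difference within a pair by 0.4 kcal/mol, median sizes; in eight pairs out of ten the difference changes by at most 0.7 kcal/mol; a lower member is named in the gas phase in 57 pairs; in the conductor-like model of acetonitrile that member stays lower in 43, gives way in none, and the call is too close in 14; this pair is part of that count.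

Given a further pair from this class, take the difference as it stands in the gas phase and use that value in the conductor-like model of acetonitrile: eight pairs out of ten stay within 0.7 kcal/mol; the lower member stays the lower in 43 of 57 pairs that can be ranked; single reaction energies are shifted at least twice as much, 5.8 kcal/mol against 0.4 kcal/mol in the median; agreement between the two settings is counted; the accuracy of the continuum model is a separate matter.

In this pair the difference is the same to the tenth at both settings, within the rule's 0.7 kcal/mol; the tert-butyl member stays the lower member, in the gas phase and in the conductor-like model of acetonitrile.

How often such an estimate holds was counted on some computed cases of the class; for further cases it may hold less often.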